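A: How much does the barrier of this step differ from one level of theory to another, with the geometries left as they are?

B: Begin with the drawing: `C[C:8]([CH:7]=[CH2:9])=[CH2:3].O=[N+]([O-])/[CH:6]=[CH:1]/C(F)(F)F>>C[C:8]1=[CH:7][CH2:9][C@@H:1](C(F)(F)F)[C@H:6]([N+](=O)[O-])[CH2:3]1`. In the first molecule the methyl group sits on C8, an inner carbon of the chain C3, C8, C7, C9, and the two ends of that chain, C3 and C9, are bare methylene carbons. In the second molecule C6 carries the nitro group, C1 carries the trifluoromethyl group, and these two carbons share a double bond. As drawn, from left to right, this step is a Diels-Alder reaction.

Two new bonds are needed to reach the product: C9-C1 forms and C3-C6 forms. In the drawn structures C7-C8 rises to a double bond, while C9-C7, C8-C3 and C1-C6 each drop to a single bond. The product is a six-membered ring that keeps the methyl group on C8 and has the nitro and trifluoromethyl groups on neighbouring ring carbons.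

At the saddle point the reacting atoms form a ring of six atoms, and the shape is endo, with the nitro group as the reference. That saddle point and the minima on both sides were optimised at B3LYP-D3(BJ)/def2-SVP in gas phase. The levels M06-2X/def2-TZVP and PBE0-D3(BJ)/def2-TZVP are single points on those geometries.

Two questions are open now. What does going to each of the other levels do to the barrier? And what height does the barrier have at each one?

Energies are given in electronic energy at B3LYP-D3(BJ)/def2-SVP in the gas phase and a barrier is counted from the separated molecules, unless something else is named. Take the single points one functional at a time, beginning from the geometry's own level. Set against B3LYP-D3(BJ)/def2-SVP, M06-2X/def2-TZVP//B3LYP-D3(BJ)/def2-SVP raises the barrier, counted from the separated molecules, by 6.8 kcal/mol; both barriers are in electronic energy in the gas phase. Now for the remaining single-point level: set against B3LYP-D3(BJ)/def2-SVP, PBE0-D3(BJ)/def2-TZVP//B3LYP-D3(BJ)/def2-SVP raises the barrier, counted from the separated molecules, by 3.8 kcal/mol; both barriers are in electronic energy in the gas phase.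

Those are the shifts, and the second question concerns the heights themselves. With the saddle point and the minima on both sides kept as optimised at B3LYP-D3(BJ)/def2-SVP, the barrier in electronic energy above the separated molecules in the gas phase comes to 2.9 kcal/mol at B3LYP-D3(BJ)/def2-SVP, 9.7 kcal/mol at M06-2X/def2-TZVP and 6.7 kcal/mol at PBE0-D3(BJ)/def2-TZVP.

There remains the energy between the two sides of the drawn reaction. The calculation has a reaction energy of -56.5 kcal/mol at B3LYP-D3(BJ)/def2-SVP in the gas phase, in electronic energy, between the separate, relaxed molecules of the two sides. Next comes a reaction energy of -54.0 kcal/mol at M06-2X/def2-TZVP//B3LYP-D3(BJ)/def2-SVP in the gas phase, in electronic energy, between the separate, relaxed molecules of the two sides. The remaining value is a reaction energy of -57.6 kcal/mol at PBE0-D3(BJ)/def2-TZVP//B3LYP-D3(BJ)/def2-SVP in the gas phase, in electronic energy, between the separate, relaxed molecules of the two sides.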